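On seeing these structures, the forecaster thought of a Wolff rearrangement. Let us put the step on the board: `Br[CH2:6][C:3]([CH:4]=[N+:9]=[N-:5])=[O:2]>>[N:5]#[N:9].Br[CH2:6][CH:4]=[C:3]=[O:2]`. We read the left side slowly. C3 carries the carbonyl oxygen O2, the bromomethyl carbon C6 and the diazo carbon C4, and C4 is joined to N9, which is joined to N5. On the right stand dinitrogen, `[N:5]#[N:9]`, and the ketene `[O:2]=[C:3]=[CH:4][CH2:6]Br`, where C6 sits on C4. So C6-C3 breaks, C4-N9 breaks and C6-C4 forms.

The forecaster pictured dinitrogen departing and the bromomethyl group migrating from C3 to C4, with C6 bridging those two carbons at the saddle point. The forecaster reasoned that a bromomethyl carbon would migrate less readily than a hydrogen or an aryl ring. It reasoned that this electron-poor group would lend little electron density to the electron-deficient center developing at C4. The forecaster expected that to push the barrier somewhat above that of a plain alkyl case. From there the forecaster guessed a figure for the barrier. The forecaster pictured C4-N9 stretched beyond its bonded length at the saddle point, and it guessed a length for that bond. The forecaster pictured C6-C4 as only partly made there, and it guessed a length for that one too. The forecaster judged the transition state to be central, with the bond breaking advanced and the new bond and the ketene geometry still unformed.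

Now we turn to the calculation, and for the energies we need one convention: unless something else is named, an energy here is an electronic energy at ωB97M-V/def2-TZVP on geometries from B3LYP-D3(BJ)/def2-SVP in the gas phase, and a barrier is counted from the reactant at its lowest located minimum. The step as a whole comes with a -34.8 kcal/mol reaction energy in electronic energy between the separate, relaxed molecules of the two sides at ωB97M-V/def2-TZVP//B3LYP-D3(BJ)/def2-SVP in the gas phase. What do surroundings do to the climb? We try two continuum models for each of two media. For the first medium, going from the gas phase to a conductor-like polarizable continuum model of acetonitrile at B3LYP-D3(BJ)/def2-SVP, in electronic energy, lowers the barrier, counted from the reactant at its lowest located minimum, by 1.6 kcal/mol. With its second model, going from the gas phase to the SMD (solvation model based on density) continuum model of acetonitrile at B3LYP-D3(BJ)/def2-SVP, in electronic energy, lowers the barrier, counted from the reactant at its lowest located minimum, by 1.1 kcal/mol. For the other medium, going from the gas phase to a conductor-like polarizable continuum model of toluene at B3LYP-D3(BJ)/def2-SVP, in electronic energy, moves the barrier, counted from the reactant at its lowest located minimum, by 0.9 kcal/mol, which counts as about the same. With its second model, going from the gas phase to the SMD (solvation model based on density) continuum model of toluene at B3LYP-D3(BJ)/def2-SVP, in electronic energy, moves the barrier, counted from the reactant at its lowest located minimum, by 0.2 kcal/mol, which counts as about the same.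

Now the height of the climb itself: keeping the structures of the saddle point and of the minima on both sides as B3LYP-D3(BJ)/def2-SVP gave them, the barrier in electronic energy above the reactant at its lowest located minimum in the gas phase is 46.7 kcal/mol at B3LYP-D3(BJ)/def2-SVP, 40.9 kcal/mol at B3LYP-D3(BJ)/def2-TZVP, 47.4 kcal/mol at ωB97X-D/def2-SVP, 41.3 kcal/mol at ωB97X-D/def2-TZVP and 36.3 kcal/mol at ωB97M-V/def2-TZVP. The blind forecast of 31.0 kcal/mol for the barrier in electronic energy above the reactant at its lowest located minimum at ωB97M-V/def2-TZVP//B3LYP-D3(BJ)/def2-SVP in the gas phase lies 5.3 kcal/mol under the calculated value.

Let us draw the saddle point next, and we take the bond that forms. The path ends with C6-C4 measuring 1.48 Å at the product end of the path, and the saddle point has C6-C4 measuring 2.18 Å at the transition state. The forecast of 2.05 Å for C6-C4 is 0.13 Å shorter than the calculated value and counts as a hit.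

Now the bond to nitrogen. The path opens with C4-N9 measuring 1.31 Å at the reactant end of the path, and the saddle point has C4-N9 measuring 2.19 Å at the transition state. The forecast of 1.95 Å for C4-N9 is 0.24 Å shorter than the calculated value.

That leaves the bond that C6 gives up. Here the path opens with C6-C3 measuring 1.53 Å at the reactant end of the path, and the saddle point has C6-C3 measuring 1.61 Å at the transition state.

How far has each bond come? We need one more convention for that: the charges are IAO charges and the bond orders are of Wiberg's kind, in the IAO basis, at B3LYP-D3(BJ)/def2-SVP. One atom deserves a glance on the way: the path opens with a charge of 0.26 e on N9 at the reactant end of the path, and the saddle point has a charge of 0.05 e on N9 at the transition state. As for the whole event, the path runs in one stage. On the board we write a bond order of 0.19 for C6-C4 at the transition state, a bond order of 0.78 for C6-C3 and a bond order of 0.21 for C4-N9. Beside them go a bond order of 1.36 for C3-C4, a bond order of 2.96 for N9-N5 and a bond order of 1.76 for C3-O2. Counted from end to end, C6-C4 has made 18% of its change in bond order, and C6-C3 has made 19% of its change in bond order. For the bond to nitrogen, C4-N9 has made 84% of its change in bond order, and the three forming and breaking bonds have made 40% of their change in bond order on average. Comparing the three, at the transition state, C6-C3 and C6-C4 are about equally far along, and at the transition state, C4-N9 is further along than C6-C4. One number for the whole event is a synchronicity of 0.46 at the transition state. The blind forecast that the transition state would be central holds: the saddle point is central.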